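Which bonds have to be made and broken in `C/[N:3]=[CH:5]/[C:4](C(F)(F)F)=[N+:6]=[N-:8]>>C[n:3]1[cH:5][c:4](C(F)(F)F)[n:6][n:8]1`? N3-N8 has to be made, and it is the one new bond of the drawing. It joins the imine nitrogen to the terminal nitrogen of the diazo group.

As drawn, from left to right, this step is a ring closure of an alpha-diazoimine to a 1,2,3-triazole.

Does any pair of bonded atoms part? None does: every connection on the left side is still there on the right, and the step adds one link to them.

What is the molecule on the left? It is an open chain with N3 at the imine end and N8 at the diazo end. N6 carries a formal positive charge and N8 a formal negative charge.

What is the molecule on the right? It is a neutral five-membered ring holding two carbons and three nitrogens, the nitrogens in an unbroken row N6, N8, N3. Neither charge of the left side appears in it.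

Which drawn links change their kind? With the ring written in alternating single and double bonds, N3-C5 and C4-N6 drop to single bonds and C5-C4 rises to a double bond.

What sits at the reacting atoms? N3 bears a methyl group, C4 the trifluoromethyl group and C5 one hydrogen. N6 and N8 bear no substituent.

The level is B3LYP-D3(BJ)/def2-SVP in the gas phase, for geometries and harmonic frequencies too; throughout this class one molecule becomes another; each reaction energy is the difference between the reactant and the product, each at its lowest located minimum: what the product side has, less what the reactant side has; free energies are for ideal gases at 298.15 K, each species at 1 atm. This step's reaction energy is -23.7 kcal/mol in electronic energy and -20.6 kcal/mol in free energy: a correction of +3.1 kcal/mol. The entropy term alone comes to +1.7 kcal/mol: as many molecules leave as entered, and what changes is mostly vibration; zero-point energy and thermal enthalpy make up the other +1.4 kcal/mol of the correction.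

Leaving the class aside and counting all 14,077 computed steps in which one molecule becomes another, none larger than 26 non-hydrogen atoms, the middle one of the corrections is 0.0 kcal/mol; four in five stay between -1.7 kcal/mol and +2.8 kcal/mol; for a step whose class is not counted, that gives: the electronic reaction energy as it stands, margin 2.8 kcal/mol. Among 92 counted steps of this class the median correction is +3.1 kcal/mol; +2.3 kcal/mol to +3.7 kcal/mol holds four in five; this step lies inside that range. On a further step of the class the estimate of the reaction energy in free energy is its electronic reaction energy plus 3.1 kcal/mol, give or take 0.8 kcal/mol, that range's farthest reach from its median; a margin here is on the correction alone, not on the reaction energy's own accuracy.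

Worked on this step, the rule by the count of molecules keeps -23.7 kcal/mol; computed: -20.6 kcal/mol; 3.1 kcal/mol apart, outside the count's margin of 2.8 kcal/mol. The class's rule on this step: -23.7 kcal/mol plus 3.1 kcal/mol gives -20.6 kcal/mol, which is the computed value to the tenth; on this step the class's rule is the closer of the two.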